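Notes to self, one step: `C[Si](C)(C)C[CH2:8][CH2:6][Se@:4](C)=[O:5]>>C[Se:4][OH:5].C[Si](C)(C)C[CH:8]=[CH2:6]`.

To make: H8-O5. To break: H8-C8 and C6-Se4. C8-C6 rises to a double bond. As drawn, from left to right, this step is a selenoxide syn elimination.

The left side is one molecule, `C[Se@:4](=[O:5])[CH2:6][CH2:8]C[Si](C)(C)C`. Se4 carries a methyl group, O5 and C6, and it is drawn as a stereocentre. O5 is drawn doubly bonded to Se4 and bears no hydrogen. C6 is a methylene group between Se4 and C8. C8 is a methylene group too, with H8 as one of its two hydrogens, and its other carbon neighbour is a further methylene group that carries the trimethylsilyl group.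

The right side is two molecules. In `C[Se:4][OH:5]`, Se4 has just two neighbours, the methyl group and O5, and the selenium-oxygen bond is drawn single. H8 passes from C8 to O5, making O5 a hydroxyl oxygen. Se4 bears no stereo mark here. The other product, `[CH2:6]=[CH:8]C[Si](C)(C)C`, is an alkene: C6 is its terminal methylene carbon, and C8 keeps one hydrogen and the methylene group that leads to silicon.

Reaction energies are differences between the separate, relaxed molecules of the two sides; one set of geometries, optimised at B3LYP-D3(BJ)/def2-SVP, serves both levels; all energies are electronic energies in the gas phase. For this step the calculation gives a reaction energy of -0.1 kcal/mol at M06-2X/def2-TZVP and of 0.7 kcal/mol at ωB97M-V/def2-TZVP; that is a shift of +0.8 kcal/mol; so the reaction energy changes sign with the level. In this class, with 99 steps counted, the same change of level shifts the reaction energy by +1.0 kcal/mol in the median, by +0.6 kcal/mol to +1.4 kcal/mol in eight of ten; among those counted, this step lies inside that span. For a further step in this class, add 1.0 kcal/mol to its reaction energy at M06-2X/def2-TZVP to estimate the one at ωB97M-V/def2-TZVP, allowing 0.4 kcal/mol, that span's farthest reach from its median; the margin tells how well the one level can stand in for the other in this class, not how accurate either is. This step by the rule: -0.1 kcal/mol plus 1.0 kcal/mol comes to 0.9 kcal/mol; the value computed at ωB97M-V/def2-TZVP is 0.7 kcal/mol, a gap of 0.2 kcal/mol, inside the margin.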